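Read from its structures, `CC/[C:1](=[C:3](\C)[N-:10][N+:4]#[C:5]C)[CH3:2]>>CC[C:1](/[C:3](C)=[N:10]\[N:4]=[CH:5]\C)=[CH2:2]` carries a methyl group on C3, a methyl group on C5, and on C1 an ethyl group beside the methyl carbon C2, which holds H2 and two further hydrogens. The step drawn here, read from left to right, is a [1,6] shift of hydrogen from a methyl group, cis to the dipole on the far carbon of the vinyl group, to the nitrile carbon of an N-vinyl nitrile imine, giving an azine. This shift is one of two rival steps of this nitrile imine, and this calculation does not show it to beat the other, ring closure to a 4H-pyrazole. In the reactant, a double bond joins C1 and C3, and C3 also bears N10, which carries the formal negative charge. A single bond joins N10 to N4, which carries the formal positive charge and is joined to C5 by a triple bond. C5 bears no hydrogen in the reactant, and the product as drawn has no formal charges. The atoms C2, C1, C3, N10, N4 and C5 form a six-atom chain, and H2 passes from one end of it to the other: H2-C2 breaks and H2-C5 forms. C2-C1 rises to a double bond, which leaves C2 as a methylene end. C1-C3 drops to a single bond. C3-N10 rises to a double bond. N4-C5, a triple bond in the reactant, is a double bond in the product, where C5 bears the former H2 and its methyl group. One level serves throughout, B3LYP-D3(BJ)/def2-SVP, and the energies are electronic; the zero of every barrier is the reactant at its lowest located minimum; no structure was relaxed in a solvent model: each such model acts on the gas-phase geometries as they are. This step's barrier stands at 23.4 kcal/mol in the gas phase and at 23.1 kcal/mol in a conductor-like polarizable continuum model of toluene: the change of medium shifts the barrier by -0.3 kcal/mol. In the class as counted, 99 steps, the barrier shifts by a median of -0.3 kcal/mol, in eight of ten steps by -0.5 kcal/mol to -0.1 kcal/mol; this step, itself counted, lies within that span. Turning to a further step of this class, the barrier in the gas phase less 0.3 kcal/mol serves as the estimate of the one in the conductor-like model of toluene; the margin that goes with the estimate is 0.2 kcal/mol (so far does the span reach from its median); the margin tells how well the one medium's barrier can stand in for the other's, nothing on the continuum model's accuracy; with 0.2 kcal/mol of margin on 0.3 kcal/mol, eight cases of ten share the sign of the shift, while its size runs from -0.5 kcal/mol to -0.1 kcal/mol: which way is settled, how far is not. For the step at hand, 23.4 kcal/mol less 0.3 kcal/mol gives 23.1 kcal/mol, the very value computed in the conductor-like model of toluene, to the tenth; the barrier in the gas phase, left as it is, lies 0.3 kcal/mol from the value computed in the conductor-like model of toluene.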